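`C[C:7](C)=[S+:9][O-:3].O=C/[CH:1]=[CH:4]/c1ccco1`

Two bonds have to be made here, C7-C4 and O3-C1, and the reaction as drawn is `C[C:7](C)=[S+:9][O-:3].O=C/[CH:1]=[CH:4]/c1ccco1>>C[C:7]1(C)[S:9][O:3][C@@H:1](C=O)[C@@H:4]1c1ccco1`. On the left, C7 carries two methyl groups and is double-bonded to S9, which bears a formal plus charge; S9 is joined to O3, which bears a formal minus charge. The other molecule has a carbon-carbon double bond between C1 and C4, with an aldehyde group on C1 and a furan ring on C4. Nothing has to be broken outright: C4-C1 drops to a single bond, and C7-S9 drops to a single bond. S9 and O3 are drawn with a single bond on both sides. The product carries no formal charges. It is a ring of five atoms, C7, S9, O3, C1 and C4, with both methyl groups still on C7, the aldehyde group on C1 and the furan ring on C4. As drawn, from left to right, this step is a 1,3-dipolar cycloaddition of a sulfine (a thiocarbonyl oxide) to an alkene.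

What the drawing leaves open is how high the climb is and where along the path it tops out. The path followed here runs through an endo transition state, with the aldehyde's carbonyl group s-trans to the reacting C4-C1 double bond and the reacting atoms in a ring of five atoms. For the numbers, the level is B3LYP-D3(BJ)/def2-SVP in the gas phase and the energies are given in electronic energy, unless something else is named; a barrier is counted from the complex of the two partners. For what comes next, the bond orders are of Wiberg's kind, in the IAO basis and the charges are IAO charges.

The atoms to watch are the two pairs, C7 with C4 and O3 with C1. At 26% of the stretch of the path in which the bonds change the electronic energy at B3LYP-D3(BJ)/def2-SVP in the gas phase is 17.9 kcal/mol above the complex of the two partners, with C7-C4 at 2.54 Å (bond order 0.14), O3-C1 at 2.26 Å (0.16).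

Where does the transition state lie? The transition state comes at 49% of the stretch of the path in which the bonds change. The calculation puts the climb to it at a 22.8 kcal/mol barrier in electronic energy above the complex of the two partners at B3LYP-D3(BJ)/def2-SVP in the gas phase. Beside that stands a 31.5 kcal/mol barrier in electronic energy above the complex of the two partners at ωB97M-V/def2-TZVP//B3LYP-D3(BJ)/def2-SVP in the gas phase.

How far have the bond changes come at that point? Judged by how far the bond changes have come, the transition state is early. Do C7-C4 and O3-C1 change together or one after the other? At the transition state, O3-C1 and C7-C4 are about equally far along. C7-C4 reaches half of its change at 57% of the stretch of the path in which the bonds change, and O3-C1 reaches half of its change at 56% of that stretch. How many stages are there on this path? The path has a single stage.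

Now back to C7 with C4 and O3 with C1. At 76% of the stretch of the path in which the bonds change the electronic energy at B3LYP-D3(BJ)/def2-SVP in the gas phase is 11.2 kcal/mol above the complex of the two partners, with C7-C4 at 1.97 Å (bond order 0.71), O3-C1 at 1.71 Å (0.74). At 76% of that stretch the path is not yet at its end: the energy there lies 30.5 kcal/mol above the minimum at the product end of the path. The calculation gives a reaction energy of -19.3 kcal/mol in electronic energy between the minima at the two ends of the path at B3LYP-D3(BJ)/def2-SVP in the gas phase.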